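Which bonds change in this step, and how high is its barrier?

Let us start with what is drawn, the groups on and next to the reacting atoms: `O=[S@@:2](c1ccc(OC(F)(F)F)cc1)[O:5][CH2:6][CH:7]=[CH2:8]>>O=[S@:2](c1ccc(OC(F)(F)F)cc1)([CH2:8][CH:7]=[CH2:6])=[O:5]`. As drawn, from left to right, this step is a [2,3] rearrangement of an allyl sulfinate to an allyl sulfone. In the reactant, the sulfur S2 bears three groups: a doubly bonded oxygen that carries no label, a phenyl ring with a trifluoromethoxy group para to the sulfur, and the singly bonded oxygen O5. O5 carries the allyl chain. C6 is a methylene carbon bonded to O5, C7 is a carbon bearing one hydrogen, and C8 is the terminal methylene, joined to C7 by a double bond. S2 and C8 stand at the two ends of this chain, and no bond joins them in the reactant.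

The step joins those two ends: C8-S2 forms, and C6-O5 breaks. Within the chain, C8-C7 drops to a single bond and C7-C6 rises to a double bond. O5-S2 also rises to a double bond. At the saddle point, the reacting atoms S2, O5, C6, C7 and C8 form a ring of five atoms. In the product, S2 bears two doubly bonded oxygens, the phenyl ring and C8, and the chain ends in the methylene C6, now free of oxygen.

In this class one molecule passes through the saddle point; its barriers here are measured from the reactant at its lowest located minimum, at B3LYP-D3(BJ)/def2-SVP, gas phase, on that level's own geometries and harmonic frequencies. Zero-point energy is what a molecule's vibrations keep at absolute zero; a barrier takes in its change from starting point to saddle point. A correction of -0.9 kcal/mol leads from this step's barrier of 34.4 kcal/mol in electronic energy to 33.5 kcal/mol with zero-point energy. 48 steps counted for the class: a median correction of -1.1 kcal/mol, four in five between -1.4 kcal/mol and -0.9 kcal/mol; this step's correction lies at the upper end of that range. With 1.1 kcal/mol taken off, the electronic barrier met the barrier with zero-point energy within 0.3 kcal/mol in at least four of five counted steps; the same serves for a further step of the class. 34.4 kcal/mol less 1.1 kcal/mol leaves 33.3 kcal/mol; computed: 33.5 kcal/mol; the gap, 0.2 kcal/mol, lies inside the margin.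

How often such an estimate holds was counted on some computed cases of the class; for further cases it may hold less often.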